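What changes when a carbodiimide bearing two aryl rings takes up formic acid, and how does this step stand in its class? In the carbodiimide `Fc1ccc([N:6]=[C:5]=[N:7]c2ccc(F)cc2)cc1`, C5 lies between N6 and N7, has no carbon neighbour and bears no hydrogen, and each of the two nitrogens carries a para-fluorophenyl ring. In formic acid, `[O:1]=[CH:9][OH:8]`, C9 bears one hydrogen, the doubly bonded oxygen O1 and the hydroxyl oxygen O8, which holds H8. The reaction as drawn is `Fc1ccc([N:6]=[C:5]=[N:7]c2ccc(F)cc2)cc1.[O:1]=[CH:9][OH:8]>>Fc1ccc([NH:6]/[C:5](=[N:7]/c2ccc(F)cc2)[O:1][CH:9]=[O:8])cc1`. As drawn, from left to right, this step is an addition of a carboxylic acid to a carbodiimide over a ring of six, giving the O-acylisourea. The product `[O:8]=[CH:9][O:1]/[C:5](=[N:7]\c1ccc(F)cc1)[NH:6]c1ccc(F)cc1` holds every atom of both reactants in one molecule. The carbodiimide carries the same ring on both nitrogens, so either nitrogen can take the hydrogen; the label N6 marks the one that does as drawn. Two bonds are new on the product side, C5-O1 and N6-H8. One is gone, O8-H8: H8 passes from O8 to N6. The acid binds to C5 through O1, its doubly bonded oxygen, and not through O8. C9-O8 rises to a double bond and O1-C9 drops to a single bond. N6-C5 drops to a single bond. In the product, C5 is bonded to three heteroatoms: O1 of a formyloxy group, N6 with the former H8 and its fluorophenyl ring, and, by a double bond, N7 with its fluorophenyl ring. Each reaction energy is taken between the separate, relaxed molecules of the two sides; all energies are electronic energies in the gas phase; both levels are run on one set of geometries, from B3LYP-D3(BJ)/def2-SVP. The reaction energy of this step is -12.5 kcal/mol at B3LYP/def2-SVP, -18.2 kcal/mol at B3LYP-D3(BJ)/def2-SVP; the shift is -5.7 kcal/mol. Among the 71 steps counted for this class, shifts run from -6.2 kcal/mol to -4.8 kcal/mol in eight cases of ten, with a median of -5.4 kcal/mol; this step is not among those counted; it lies inside that span. As to a further step of the class, the class's rule gives that step's reaction energy at B3LYP-D3(BJ)/def2-SVP as the one at B3LYP/def2-SVP less 5.4 kcal/mol, give or take 0.8 kcal/mol, that span's farthest reach from its median; the margin is on the shift between the two levels alone, not on how accurate either level is. For this step the rule yields -12.5 kcal/mol less 5.4 kcal/mol, that is -17.9 kcal/mol; the calculation at B3LYP-D3(BJ)/def2-SVP has -18.2 kcal/mol; the two values lie 0.3 kcal/mol apart, inside the margin; if the 5.4 kcal/mol is left out, the gap comes to 5.7 kcal/mol.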